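In `C/[N:4]=[CH:9]\[C:2](=O)[NH:3]N>>C[N:4]([CH:9]=[C:2]=O)[NH:3]N` a methyl group sits on N4, a single hydrogen on C9, the carbonyl oxygen on C2, and on N3 a hydrogen and an amino group. The bonds that change in this step: a nitrogen-nitrogen bond forms, a carbon-nitrogen bond breaks, a carbon-carbon single bond becomes a double bond and a carbon-nitrogen double bond becomes a single bond; the members of its class, steps that start from one molecule, drawn from a public data set and recomputed here, share this pattern. Membership goes by the changing bonds and by which of them share an atom, not by what else the molecule bears; the largest member has 9 non-hydrogen atoms. The reactant is a hydrazide whose carbonyl carbon C2 is joined to C9, and C9 is the carbon of an imine with N4 as its nitrogen. Seven non-hydrogen atoms make up this molecule, and none of them lies in a ring as drawn. The four reacting atoms run as a chain, N4, C9, C2, N3, with the two nitrogens at its ends. N3-C2 breaks, which takes the hydrazine end off the carbonyl carbon, and N3-N4 forms, which puts that end on the imine nitrogen. C2-C9 rises to a double bond and C9-N4 drops to a single bond. At the saddle point N3, C2, C9 and N4 make a ring of four atoms. New in the product `C[N:4]([CH:9]=[C:2]=O)[NH:3]N` are a ketene unit, in which C2 bears its oxygen and a double bond to C9, and a chain of three nitrogens, in which N4 bears the methyl group, C9 and N3. Barriers from the minimum at the reactant end of the path, in electronic energy, in the gas phase, on geometries optimised at B3LYP-D3(BJ)/def2-SVP. Between B3LYP-D3(BJ)/def2-SVP and ωB97M-V/def2-TZVP this step's barrier moves by +4.9 kcal/mol: from 69.0 kcal/mol to 73.9 kcal/mol. In its class, 67 steps computed alike, the same change comes to +2.0 kcal/mol in the median and to between -0.9 kcal/mol and +4.8 kcal/mol in eight of ten: this step lies over the upper end of that span. Here the allowance outweighs the class's median move, +2.0 kcal/mol; for a next step computed alike expect the barrier at ωB97M-V/def2-TZVP within 2.9 kcal/mol of its barrier at B3LYP-D3(BJ)/def2-SVP plus the class's median: it held in eight of ten or more of these steps. Taken as it is, this step's barrier at B3LYP-D3(BJ)/def2-SVP misses the one at ωB97M-V/def2-TZVP by 4.9 kcal/mol; with the median added the sum reads 71.0 kcal/mol and misses by 2.9 kcal/mol: within the allowance; that allowance is the span's longer side from the median: a step can lie beyond the end nearer the median and within the allowance. This step is itself among the 67 steps counted.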